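Bonds to track in `C[Si](C)(C)O[C:7]1=[CH:9][C@H:4](C)[O:2]1>>C[Si](C)(C)O[C:7](/[CH:9]=[CH:4]/C)=[O:2]`: O2-C4, O2-C7, C9-C4 and C7-C9. The step drawn here, read from left to right, is a four-electron ring opening of a 2H-oxete.

Reading the two sides again so I don't mix up the atoms. The reactant `C[C@H]1C=C(O[Si](C)(C)C)O1` is a four-membered ring made of one oxygen and three carbons, with one carbon-carbon double bond inside it. The product `C/C=C/C(=O)O[Si](C)(C)C` is an open chain, a trimethylsilyl ester of an unsaturated acid with four carbons in its chain.

Now the labels. In the reactant, O2 is bonded to C4 and to C7, C7 is doubly bonded to C9, and C9 is singly bonded to C4. Going across, O2-C4 breaks. That is the one bond lost in this step, and nothing is joined that was apart in the reactant: the other three changes all sit on atom pairs that are bonded on both sides. O2-C7 rises to a double bond, so O2 ends up as the carbonyl oxygen on C7. C9-C4 rises to a double bond. C7-C9 drops to a single bond. Note to self: the carbon-carbon double bond moves along by one position, from the C7 side of C9 to the C4 side, and the ring is opened at O2-C4.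

What sits on the reacting atoms, as drawn. C7 bears the trimethylsilyloxy group, and that group comes through the step intact: in the product its oxygen is the ester's second oxygen on C7, with the silicon still attached. C9 bears one hydrogen and nothing else. C4 bears one hydrogen and a methyl group, and in the reactant it is a stereocentre, drawn with a defined configuration. O2 bears no group at all. On the product side, C4 keeps its hydrogen and its methyl group but is an alkene carbon and no stereocentre any more. The C9-C4 double bond of the product is drawn trans, with the methyl group and C7 on opposite sides.

At B3LYP-D3(BJ)/def2-SVP in the gas phase: electronic energies, counted from the minimum at the reactant end of the path; a bond's progress is the share made of its change in Wiberg bond order between the path's two ends. This step's barrier is 18.4 kcal/mol and its reaction energy -40.3 kcal/mol. The saddle point in numbers: O2-C4 1.96 Å (bond order 0.49). There the breaking bond has come 46% of its way; in its class, 209 steps computed alike, the median is 48% and eight of ten lie between 45% and 57%: this step lies at the lower edge of that span, within a point of its end. Up to a reaction energy of -27.6 kcal/mol, their median, these steps make up the more downhill half, with saddle points at a median of 48%; the other half at 50%: 2 points apart, the more downhill half the less far along, but step by step the tie is weak (a correlation of +0.23 between reaction energy and progress; under +0.50): in this class the two halves do not part clearly; this step is of the more downhill half. Taken class by class, 87 classes computed alike: the classes' saddle points lie at a median of 27% in the third with the most downhill median reaction energies (-107.9 kcal/mol to -31.5 kcal/mol), 39% in the middle third, 51% in the third at the uphill end (-9.5 kcal/mol to +39.7 kcal/mol); this step's class, at -27.6 kcal/mol, belongs to the middle third; for related steps textbooks know this direction, the more downhill the earlier the saddle point, as the Hammond postulate. A next step of this step's class has 9 points to allow for around the class's median: eight of ten or more of its steps keep within that.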